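Which bonds have to be made and broken in `C[Si:8](C)(C)[C:5](c1cccc(C#N)c1)=[O:2]>>C[Si:8](C)(C)[O:2][C:5]c1cccc(C#N)c1`? The drawing answers that much. Si8-O2 forms. Si8-C5 breaks. C5-O2 drops to a single bond. The silicon atom keeps its three methyl groups on both sides of the arrow, and the ring with its cyano group stays on C5. On the right, C5 holds two bonds, one to O2 and one to the ring. As drawn, from left to right, this step is a 1,2-shift of silicon from carbon to oxygen in an acylsilane.

A drawing carries no energy, though, and what else has to be known? A saddle point between these two structures has to be located, and the level has to be named: the saddle point and the minima on both sides were optimised at B3LYP-D3(BJ)/def2-SVP in gas phase. Every other level here is a single point on those geometries. That leaves three open questions. How high is the barrier at the geometry's own level? What does each other level do to that barrier? And what is the energy between the two sides at each level? Unless something else is named, an energy here is an electronic energy at B3LYP-D3(BJ)/def2-SVP in the gas phase, and a barrier is counted from the reactant at its lowest located minimum.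

Take the shifts first, one functional after another and one basis set after another. In the calculation, in electronic energy in the gas phase, the change from B3LYP-D3(BJ)/def2-SVP to B3LYP/6-31G(d)//B3LYP-D3(BJ)/def2-SVP lowers the barrier, counted from the reactant at its lowest located minimum, by 3.9 kcal/mol. For a different functional, in electronic energy in the gas phase, the change from B3LYP-D3(BJ)/def2-SVP to M06-2X/6-311+G(d,p)//B3LYP-D3(BJ)/def2-SVP lowers the barrier, counted from the reactant at its lowest located minimum, by 2.4 kcal/mol. For the same functional in another basis set, in electronic energy in the gas phase, the change from B3LYP-D3(BJ)/def2-SVP to M06-2X/def2-TZVP//B3LYP-D3(BJ)/def2-SVP lowers the barrier, counted from the reactant at its lowest located minimum, by 6.3 kcal/mol. For a third functional, in electronic energy in the gas phase, the change from B3LYP-D3(BJ)/def2-SVP to ωB97M-V/def2-TZVP//B3LYP-D3(BJ)/def2-SVP lowers the barrier, counted from the reactant at its lowest located minimum, by 6.7 kcal/mol.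

Each shift is a difference between two numbers. What are the numbers themselves? With the saddle point and the minima on both sides kept as optimised at B3LYP-D3(BJ)/def2-SVP, the barrier in electronic energy above the reactant at its lowest located minimum in the gas phase comes to 36.2 kcal/mol at B3LYP-D3(BJ)/def2-SVP, 32.3 kcal/mol at B3LYP/6-31G(d), 33.8 kcal/mol at M06-2X/6-311+G(d,p), 29.9 kcal/mol at M06-2X/def2-TZVP and 29.5 kcal/mol at ωB97M-V/def2-TZVP.

The barrier is a question about the saddle point; the last question concerns the two ends of the path. What separates the two sides once both are relaxed? The calculation starts with a reaction energy in electronic energy between the separate, relaxed molecules of the two sides at B3LYP-D3(BJ)/def2-SVP in the gas phase that comes to 28.0 kcal/mol. Beside it stands a reaction energy in electronic energy between the separate, relaxed molecules of the two sides at B3LYP/6-31G(d)//B3LYP-D3(BJ)/def2-SVP in the gas phase that comes to 25.1 kcal/mol. For a different functional there is a reaction energy in electronic energy between the separate, relaxed molecules of the two sides at M06-2X/6-311+G(d,p)//B3LYP-D3(BJ)/def2-SVP in the gas phase that comes to 23.9 kcal/mol. The same functional in another basis set brings a reaction energy in electronic energy between the separate, relaxed molecules of the two sides at M06-2X/def2-TZVP//B3LYP-D3(BJ)/def2-SVP in the gas phase that comes to 21.2 kcal/mol. The third functional ends the series with a reaction energy in electronic energy between the separate, relaxed molecules of the two sides at ωB97M-V/def2-TZVP//B3LYP-D3(BJ)/def2-SVP in the gas phase that comes to 21.7 kcal/mol.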